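`C[Si](C)(C)C[C@@H:8]([C:5](C)=[O:2])[SiH3:4]`

Si4-O2 and Si4-C8 are the bonds to make and to break in `C[Si](C)(C)C[C@@H:8]([C:5](C)=[O:2])[SiH3:4]>>C[Si](C)(C)C/[CH:8]=[C:5](\C)[O:2][SiH3:4]`.

As drawn, from left to right, this step is a 1,3-shift of a silyl group from carbon to oxygen.

What is the molecule on the left? It is a ketone. C5 carries a methyl group and a double bond to O2, and its third partner is C8. C8 is a stereocentre with four different partners: C5, Si4, one hydrogen and a methylene group. That methylene carbon bears a trimethylsilyl group. Si4 carries three hydrogens, and C8 is its one partner apart from them.

What is the molecule on the right? It is a silyl enol ether and an isomer of the ketone. O2 now links C5 to Si4, and Si4 still carries its three hydrogens.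

What does this do to the carbon skeleton? C5-O2 drops to a single bond. C8-C5 rises to a double bond. One end of this double bond, C5, bears the methyl group and O2. The other end, C8, bears a hydrogen and the methylene group. With three partners, C8 is a stereocentre no longer.

One set of geometries, optimised at B3LYP-D3(BJ)/def2-SVP, serves both levels; a reaction energy is the difference between the reactant and the product, each at its lowest located minimum; electronic energies in the gas phase are used throughout.

From B3LYP/def2-SVP to B3LYP-D3(BJ)/def2-SVP this step's reaction energy goes from -8.6 kcal/mol to -6.8 kcal/mol: the reaction energy shifts by +1.8 kcal/mol.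

Within the class, over 203 counted steps, the shift has a median of +1.4 kcal/mol, eight of ten from +0.2 kcal/mol to +2.8 kcal/mol; this step, one of those counted, lies inside that span.

For a further step of this class, the class's rule gives its reaction energy at B3LYP-D3(BJ)/def2-SVP as the one at B3LYP/def2-SVP plus 1.4 kcal/mol, allowing 1.4 kcal/mol (how far the span above reaches from its median); such a margin covers the move from one level to the other and says nothing of the error left at the second.

Applied to this step, the rule turns -8.6 kcal/mol into -7.2 kcal/mol (plus 1.4 kcal/mol); the calculation at B3LYP-D3(BJ)/def2-SVP has -6.8 kcal/mol; the difference, 0.4 kcal/mol, is inside the margin.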